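`C1CO[B:5]([CH:3]2CC2)O1.C[C:2](=[O:9])[OH:1]`

The question is how high the barrier of this step stands, and how that height depends on the zero of the count, the level of theory and the medium.

B5 carries two oxygens of the cyclic diol ester and the cyclopropyl carbon C3. In the acid, C2 bears a methyl group, O9 is doubly bonded to C2, and O1 holds H1. The reaction as drawn is `C1CO[B:5]([CH:3]2CC2)O1.C[C:2](=[O:9])[OH:1]>>C[C:2]([O:9][B:5]1OCCO1)=[O:1].C1C[CH2:3]1`. The step drawn here, read from left to right, is a protonolysis of a carbon-boron bond by a carboxylic acid through a six-membered ring. B5-C3 and H1-O1 break, and B5-O9 and C3-H1 form, in the same step. C2-O9 drops to a single bond, and O1-C2 rises to a double bond.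

From the structures one would expect the two oxygens on B5 to leave boron only moderately electrophilic. O9 should also coordinate only weakly at the outset. The forecaster reasoned that C3 was a poor proton acceptor with no conjugation to lean on. The forecaster judged the acid a fairly weak proton donor. These three points should put the barrier above that of a simple proton transfer between heteroatoms.

For the energy of the whole step, the forecaster reasoned that the stronger boron-oxygen bond outweighed the loss on going from the oxygen-hydrogen to the carbon-hydrogen bond. Release of the small ring molecule and a product that keeps a conjugated carbonyl should add to the driving force. The reaction should be clearly exothermic.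

What follows is electronic energy at ωB97M-V/def2-TZVP on geometries from B3LYP-D3(BJ)/def2-SVP in the gas phase wherever nothing else is named, with each barrier counted from the separated molecules. The climb from the two molecules comes out as a barrier in electronic energy above the separated molecules at ωB97M-V/def2-TZVP//B3LYP-D3(BJ)/def2-SVP in the gas phase that comes to 19.3 kcal/mol. On the height of this climb, the blind forecast of 32.0 kcal/mol for the barrier in electronic energy above the separated molecules at ωB97M-V/def2-TZVP//B3LYP-D3(BJ)/def2-SVP in the gas phase came out 12.7 kcal/mol too high.

Two partners offer two zeros: the separated molecules and the complex that they form. The second zero yields a barrier in electronic energy above the complex of the two partners at ωB97M-V/def2-TZVP//B3LYP-D3(BJ)/def2-SVP in the gas phase that comes to 26.9 kcal/mol. Counted from the complex of the two partners the barrier in electronic energy at B3LYP-D3(BJ)/def2-SVP in the gas phase is 10.5 kcal/mol higher than counted from the separated molecules. The depth of the complex is no sharp number here: in a double-zeta basis close partners borrow each other's basis functions, and that lowers both the complex and the transition state by a few kcal/mol against the separated molecules.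

Next comes the level of theory. The barrier in electronic energy above the separated molecules in the gas phase, always with the saddle point and the minima on both sides as optimised at B3LYP-D3(BJ)/def2-SVP, comes to 14.3 kcal/mol at B3LYP-D3(BJ)/def2-SVP, 22.9 kcal/mol at B3LYP/6-31G(d), 14.9 kcal/mol at M06-2X/6-31G(d) and 19.3 kcal/mol at ωB97M-V/def2-TZVP. In the first comparison, set against B3LYP-D3(BJ)/def2-SVP, B3LYP/6-31G(d)//B3LYP-D3(BJ)/def2-SVP raises the barrier, counted from the separated molecules, by 8.6 kcal/mol, both in electronic energy in the gas phase. In the second, set against B3LYP-D3(BJ)/def2-SVP, M06-2X/6-31G(d)//B3LYP-D3(BJ)/def2-SVP moves the barrier, counted from the separated molecules, by 0.6 kcal/mol, which counts as about the same, both in electronic energy in the gas phase.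

Continuum media come last, one solvent at a time. For the first solvent, going from the gas phase to a conductor-like polarizable continuum model of acetonitrile at B3LYP-D3(BJ)/def2-SVP, in electronic energy, raises the barrier, counted from the separated molecules, by 1.1 kcal/mol, and going from the gas phase to the SMD (solvation model based on density) continuum model of acetonitrile at B3LYP-D3(BJ)/def2-SVP, in electronic energy, raises the barrier, counted from the separated molecules, by 1.1 kcal/mol. For the second, going from the gas phase to a conductor-like polarizable continuum model of toluene at B3LYP-D3(BJ)/def2-SVP, in electronic energy, moves the barrier, counted from the separated molecules, by 0.6 kcal/mol, which counts as about the same, and going from the gas phase to the SMD (solvation model based on density) continuum model of toluene at B3LYP-D3(BJ)/def2-SVP, in electronic energy, moves the barrier, counted from the separated molecules, by 0.9 kcal/mol, which counts as about the same.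

The step leads on to its products. The path ends with a -12.2 kcal/mol reaction energy in electronic energy between the minima at the two ends of the path at ωB97M-V/def2-TZVP//B3LYP-D3(BJ)/def2-SVP in the gas phase. The geometry's own level gives a -13.6 kcal/mol reaction energy in electronic energy between the minima at the two ends of the path at B3LYP-D3(BJ)/def2-SVP in the gas phase. The free molecules show a -14.6 kcal/mol reaction energy in electronic energy between the separate, relaxed molecules of the two sides at ωB97M-V/def2-TZVP//B3LYP-D3(BJ)/def2-SVP in the gas phase. The blind forecast of -17.0 kcal/mol for the reaction energy in electronic energy between the separate, relaxed molecules of the two sides at ωB97M-V/def2-TZVP//B3LYP-D3(BJ)/def2-SVP in the gas phase came out 2.4 kcal/mol too low.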